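Which bonds have to be made and broken in `CCO[CH2:4][C:3][Cl:9]>>CCO/[CH:4]=[CH:3]/[Cl:9]`, and what stands on each side of the arrow? The new bond is H4-C3, and the bond lost is H4-C4. The step drawn here, read from left to right, is a 1,2-shift of hydrogen in a singlet carbene. On the left stands `CCO[CH2:4][C:3][Cl:9]`, a carbene whose divalent carbon is C3. C3 carries the chlorine Cl9 and bears no hydrogen, while its neighbour C4 is a methylene carbon with two hydrogens, H4 among them, and the ethoxy group bound through oxygen. On the right stands `CCO/[CH:4]=[CH:3]/[Cl:9]`, an ethyl vinyl ether with a chlorine on the alkene carbon that lacks the oxygen. Each side is one neutral molecule, and the two are isomers. C4-C3 rises to a double bond. Across that double bond the ethoxy group on C4 and Cl9 on C3 stand trans as drawn. Throughout this class one molecule becomes another; the two reaction energies told here are taken between the reactant and the product, each at its lowest located minimum, as the product side's energy less the reactant side's; the geometries, the harmonic frequencies and the energies all come from one level, B3LYP-D3(BJ)/def2-SVP in the gas phase; each species counts as an ideal gas at 1 atm, 298.15 K. This step has an electronic reaction energy of -64.1 kcal/mol; in free energy it stands at -61.3 kcal/mol: a correction of +2.8 kcal/mol. +1.1 kcal/mol is the entropy term by itself: with the count of molecules unchanged, translation carries over and rotation nearly so; the remaining +1.7 kcal/mol of the correction comes from zero-point energy and thermal enthalpy. Over all 14,077 computed steps in which one molecule becomes another, whatever their class, none larger than 26 non-hydrogen atoms, the correction has a median of 0.0 kcal/mol, and four in five lie between -1.7 kcal/mol and +2.8 kcal/mol; for any such step of a class not counted here the electronic reaction energy stands as the estimate; margin 2.8 kcal/mol. Narrowed to this class (117 counted steps) the median correction is +1.7 kcal/mol and four in five fall between +0.3 kcal/mol and +2.8 kcal/mol; this step lies at the upper end of that range. The reaction energy in free energy of a further step of this class is estimated by its electronic reaction energy plus 1.7 kcal/mol, the margin being 1.4 kcal/mol (how far that range reaches from its median); what the margin covers is the correction's spread, not the error of a reaction energy. Worked on this step, the rule by the count of molecules keeps -64.1 kcal/mol; computed: -61.3 kcal/mol; 2.8 kcal/mol apart, inside the count's margin of 2.8 kcal/mol. With the class's median instead, -64.1 kcal/mol plus 1.7 kcal/mol makes -62.4 kcal/mol, 1.1 kcal/mol away from the computed -61.3 kcal/mol, inside the class's margin of 1.4 kcal/mol; here the class's rule comes nearer.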